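At the reactant end of the path the molecule is `O=[C:6]1[CH:2]=[C:8](c2ccccc2)[C@H:1]1C(F)F`, with a four-membered ring whose ring atoms are C6, C2, C8 and C1. C6 carries the carbonyl oxygen and is bonded to C2 and C1. C2 bears one hydrogen and is joined by the ring double bond to C8, which carries the phenyl group. C1, the one ring carbon with four single bonds, bears one hydrogen and the difluoromethyl group and is bonded to C8 and C6. The reaction as drawn, with labels on the reacting atoms, is `O=[C:6]1[CH:2]=[C:8](c2ccccc2)[C@H:1]1C(F)F>>O=[C:6]=[CH:2]/[C:8](c1ccccc1)=[CH:1]/C(F)F`.

The step drawn here, read from left to right, is an electrocyclic ring opening of a cyclobutenone to a vinylketene.

Setting the two sides against each other, one bond breaks: C6-C1. With it the four-membered ring is lost, and the four former ring atoms form an open chain. C6-C2 rises to a double bond, so that C6 stands between two double bonds, one to oxygen and one to C2. C8-C1 rises to a double bond. C2-C8 drops to a single bond. The phenyl group stays on C8 and the difluoromethyl group stays on C1. C1 is a stereocentre in the reactant and a doubly bonded carbon in the product. The drawing leaves open how high the path climbs and where along it the transition state stands.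

The level here is B3LYP-D3(BJ)/def2-SVP in the gas phase and the kind of energy electronic energy, save where another is named; a barrier is measured from the minimum at the reactant end of the path. The bond orders are of Wiberg's kind, in the IAO basis.

The bond to look at is C6-C1, the one that breaks. In the calculation, the point at 5% of the stretch of the path in which the bonds change has an electronic energy at B3LYP-D3(BJ)/def2-SVP in the gas phase of 10.4 kcal/mol above the minimum at the reactant end of the path, with 1.67 Å for C6-C1 (bond order 0.83). Where along the stretch does C6-C1 reach the middle of its change? C6-C1 is half changed at 56% of the stretch of the path in which the bonds change. Where does the transition state lie? 61% of that stretch lies before the transition state. What do the length and order of C6-C1 come to at that point? The point at 61% of the stretch of the path in which the bonds change has an electronic energy at B3LYP-D3(BJ)/def2-SVP in the gas phase of 24.1 kcal/mol above the minimum at the reactant end of the path, with 2.12 Å for C6-C1 (bond order 0.40). How high is the transition state? The climb comes out as a 24.1 kcal/mol barrier above the minimum at the reactant end of the path, in electronic energy at B3LYP-D3(BJ)/def2-SVP in the gas phase. Beside it stands a 26.3 kcal/mol barrier above the minimum at the reactant end of the path, in electronic energy at ωB97M-V/def2-TZVP//B3LYP-D3(BJ)/def2-SVP in the gas phase. How far has the bond change come at the transition state? Judged by how far the bond change has come at the transition state, 58% (under 40% early, over 60% late), the transition state is central; the per cent of the stretch says where it lies on the way, which is another measure. The path runs in one stage.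

The bond to look at again is C6-C1. The point at 98% of the stretch of the path in which the bonds change has an electronic energy at B3LYP-D3(BJ)/def2-SVP in the gas phase of 14.9 kcal/mol above the minimum at the reactant end of the path, with 2.46 Å for C6-C1 (bond order 0.10). At 98% of that stretch the path is not yet at its end: the energy there lies 12.9 kcal/mol above the minimum at the product end of the path. The calculation gives a reaction energy of 2.0 kcal/mol between the minima at the two ends of the path, in electronic energy at B3LYP-D3(BJ)/def2-SVP in the gas phase.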